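Two bonds have to break in `CN(C)[C@@H]1C[C@H:9]2[N:6]=[N:3][C@:7]1(C)[N:5]=[N:1]2>>CN(C)[C@@H]1C[CH:9]=[N:6][N:3]=[C:7]1C.[N:1]#[N:5]`: C7-N5 and N1-C9. Every atom pair bonded in the products is already bonded in the reactant, and the drawing marks no bond that forms between atoms not yet joined. The step drawn here, read from left to right, is a retro-Diels-Alder loss of dinitrogen from the bicyclic adduct of an azine and an alkene. The reactant is a bicycle with two bridgehead carbons, C7 and C9. Three two-atom bridges join them: N3 and N6, doubly bonded to each other; N5 and N1, doubly bonded to each other; and a two-carbon bridge made of a methylene group and a ring carbon that bears a dimethylamino group. Each pair of bridges makes a six-membered ring, so three such rings are drawn in the bicycle. The step removes the N5-N1 bridge at both of its ends: C7-N5 breaks at one end and N1-C9 breaks at the other. N5 and N1 leave as dinitrogen, and N5-N1 rises to a triple bond. What remains is one six-membered ring of C7, N3, N6, C9, the methylene carbon and the amine-bearing carbon. In that ring C7-N3 rises to a double bond, C9-N6 rises to a double bond, and N6-N3 drops to a single bond. The ring of the product therefore carries two carbon-nitrogen double bonds joined through a nitrogen-nitrogen single bond. The two bridgehead carbons bear different groups. C7 carries a methyl group and no hydrogen, and its neighbour on the carbon bridge is the amine-bearing carbon. C9 carries one hydrogen, and its neighbour on the carbon bridge is the methylene group. C7 thus has four neighbours other than hydrogen: N3, N5, the methyl carbon and the amine-bearing carbon. C9 has three: N6, N1 and the methylene carbon. The dimethylamino nitrogen is attached to neither bridgehead; one carbon separates it from C7, and two carbons separate it from C9. None of N1, N3, N5 and N6 carries a substituent. In the product C7 keeps its methyl group and C9 keeps its hydrogen, each on a carbon of a carbon-nitrogen double bond. The amine-bearing carbon is a stereocentre on both sides of the reaction as drawn, and none of its bonds is among those that change.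
Energies are electronic, at B3LYP-D3(BJ)/def2-SVP in the gas phase, counted from the minimum at the reactant end of the path; how far a bond has come means the share made of its change in Wiberg bond order between the path's two ends. 11.1 kcal/mol is the barrier, -33.7 kcal/mol the reaction energy. The saddle point in numbers: C7-N5 1.84 Å (bond order 0.53) and N1-C9 1.81 Å (bond order 0.56). There the two breaking bonds have come 44% of their way on the mean; in its class, 376 steps computed alike, the median is 39% and eight of ten lie between 36% and 42%: this step lies over the upper end of that span. Up to a reaction energy of -35.3 kcal/mol, their median, these steps make up the more downhill half, with saddle points at a median of 38%; the other half at 39%: within a point of each other: in this class the two halves do not part; this step is of the less downhill half. Three classes computed alike, in the order of their median reaction energies, each with that median and with the median of how far the bonds have come at its saddle points: this step's own class, 376 steps: -35.3 kcal/mol, 39%; 65 steps of the kind a 1,3-shift of boron from carbon to oxygen in an alpha-boryl ketone: -15.1 kcal/mol, 51%; 54 steps of the kind a [2+2] cycloreversion of a 4-alkylidene beta-lactone to two ketenes: +24.5 kcal/mol, 57%. A next step of this step's class has 3 points to allow for around the class's median: eight of ten or more of its steps keep within that.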